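How high is the barrier of the step `Fc1cc(F)cc([C:1]2=[C:8](C(F)(F)F)[CH2:3][N:9]=[N:7][CH2:2]2)c1>>Fc1cc(F)cc([C:1]([C:8](C(F)(F)F)=[CH2:3])=[CH2:2])c1.[N:9]#[N:7]`?

Two bonds must break, C3-N9 and C2-N7, and the drawing asks for no bond between atoms that were apart. The other four changes are changes of order: C3-C8 rises to a double bond, C1-C2 rises to a double bond, N7-N9 rises to a triple bond and C8-C1 drops to a single bond.

The reactant is a six-membered ring. Going round it, C1 carries the difluorophenyl group and stands double-bonded to C8, which carries the trifluoromethyl group; C8 is joined to the methylene carbon C3, C3 to N9, N9 by a double bond to N7, N7 to the methylene carbon C2, and C2 back to C1. Each ring nitrogen holds one bond to carbon, and that is the bond that has to go.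

Cutting both frees a dinitrogen molecule, made of N7 and N9, and leaves a chain of four carbons, C2, C1, C8 and C3. The product is a diene with C1-C2 and C3-C8 as its double bonds, joined by the single bond C8-C1, with the difluorophenyl group on C1 and the trifluoromethyl group on C8.

Electron pairs can be counted round the ring, and three pairs are redrawn. The pair of the second bond of C8-C1 becomes the second bond of C3-C8, the pair of C3-N9 becomes a further bond of N7-N9, and the pair of C2-N7 becomes the second bond of C1-C2. Every atom of the ring ends up in one of the two products, and both substituents are carried along as drawn. What is left to settle is the height of the barrier between the ring and these two products.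

Each number in a solvent rests on single points at the gas-phase geometries, in electronic energy at B3LYP-D3(BJ)/def2-SVP, and is set against the gas phase; the barrier is counted from the minimum at the reactant end of the path; up to 0.5 kcal/mol counts as about the same. The calculation gives the loss of dinitrogen a barrier of 10.4 kcal/mol in the gas phase. In the conductor-like model acetonitrile raises the barrier by 1.8 kcal/mol and toluene raises it by 1.0 kcal/mol. In SMD acetonitrile raises the barrier by 2.7 kcal/mol and toluene raises it by 1.5 kcal/mol. Between the conductor-like model and SMD the barrier differs most for acetonitrile: by 0.9 kcal/mol, SMD's being the higher. Charges are IAO charges.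

The labelled atoms are the ring carbons C1, C2, C3 and C8 and the ring nitrogens N7 and N9 as drawn, where C3-N9 and C2-N7 break, C3-C8 and C1-C2 rise to double bonds, N7-N9 rises to a triple bond and C8-C1 drops to a single bond.

The labelled atoms bear about as much charge, whatever its sign, at the transition state as at the reactant end of the path. Take 100 steps computed alike whose labelled atoms bear about as much charge, signs aside, at the transition state: acetonitrile in the conductor-like model lowers the barrier in 46 of them, leaves it about the same in 36 and raises it in 18; this step is among the 18 with the higher barrier; in SMD acetonitrile raises this step's barrier.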